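In `c1coc([C:4]2=[CH:8][CH:3]=[CH:1][C@H:6]2[SiH3:5])c1>>c1coc([C@@:4]2([SiH3:5])[CH:6]=[CH:1][CH:3]=[CH:8]2)c1`, one bond has to be made and one has to be broken. Si5-C4 forms. Si5-C6 breaks. As drawn, from left to right, this step is a [1,5]-sigmatropic shift of a silyl group around a cyclopentadiene ring.

The reactant, `[SiH3:5][C@@H:6]1[CH:1]=[CH:3][CH:8]=[C:4]1c1ccco1`, has a ring of five carbons with two drawn double bonds, C4-C8 and C3-C1, joined through the single bond C8-C3. The fifth ring atom, C6, is the saturated one: it carries the silyl group through Si5, one hydrogen, and its two ring neighbours, C1 and C4. C4 is a doubly bonded ring carbon with no hydrogen; its substituent is a furan ring, attached through the furan carbon next to the oxygen. C8, C3 and C1 each carry one hydrogen, and Si5 carries three. C4 and C6 are neighbours in the ring, so the silyl group passes to the adjacent carbon, the one that bears the furan ring. The five-membered carbon ring stays intact, and no ring bond forms or breaks. C6-C1 rises to a double bond and C8-C3 rises to a double bond, while C4-C8 drops to a single bond and C3-C1 drops to a single bond. In the product, `[SiH3:5][C:4]1(c2ccco2)[CH:6]=[CH:1][CH:3]=[CH:8]1`, C4 is the saturated ring carbon: it bears Si5, the furan ring and its ring neighbours C6 and C8. C6 is now a doubly bonded ring carbon with its one hydrogen. No bond of the furan ring changes as drawn.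

Electronic energies in the gas phase, barriers from the reactant at its lowest located minimum; both levels on geometries from B3LYP-D3(BJ)/def2-SVP. At B3LYP-D3(BJ)/def2-SVP this step's barrier is 18.2 kcal/mol, at B3LYP-D3(BJ)/def2-TZVP 18.2 kcal/mol: a move by 0.0 kcal/mol. The 212 steps of its class computed alike show -0.1 kcal/mol in the median for that change, eight of ten between -0.5 kcal/mol and +0.3 kcal/mol: this step lies inside that span. A small median move, -0.1 kcal/mol: on a next step of this class computed alike allow for 0.4 kcal/mol around the barrier at B3LYP-D3(BJ)/def2-SVP with the median added: so near the sum came to the barrier at B3LYP-D3(BJ)/def2-TZVP in eight of ten or more of these steps. For this step the sum is 18.1 kcal/mol and the barrier at B3LYP-D3(BJ)/def2-TZVP 18.2 kcal/mol: 0.1 kcal/mol apart, within the allowance.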